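`C[c:3]1[nH][c:1](O)[cH:7][c:2]1O`

The bonds to make and rework are C1-C3, which is new, and C1-C7, C2-C7 and C2-C3, which change order, in `C[c:3]1[nH][c:1](O)[cH:7][c:2]1O>>C[C@@:3]12N[C@:1]1(O)[CH:7]=[C:2]2O`. In this step a carbon-carbon bond forms, an aromatic carbon-carbon bond becomes a double bond, two aromatic carbon-carbon bonds become single bonds and two aromatic carbon-nitrogen bonds become single bonds; the steps of its class, steps that start from one molecule, taken from two public data sets and computed anew, all share this pattern of bonds between the same elements. For the class it counts which bonds change and which of them share an atom, nothing else in the molecule; no member has more than 9 non-hydrogen atoms.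

The reactant is a pyrrole, a five-membered aromatic ring of one nitrogen and four carbons. Going round it, the ring runs C3, nitrogen, C1, C7, C2 and back to C3. The nitrogen carries a hydrogen. C3 bears a methyl group, C1 and C2 each bear a hydroxyl group, and C7, between C1 and C2, bears a hydrogen. C1 and C3 are the two carbons bonded to the nitrogen, and they stand across the ring from each other. C1-C3 forms. C1-C7 drops to a single bond, C2-C3 drops to a single bond, and C2-C7 rises to a double bond. The product is a bicycle with C1-C3 as its shared edge: a three-membered ring of C1, C3 and the nitrogen, fused to a four-membered ring of C1, C7, C2 and C3. C1 is now a stereocentre bearing hydroxyl, nitrogen, C3 and C7. C3 is a stereocentre bearing methyl, nitrogen, C1 and C2. C2 bears its hydroxyl group on the one double bond of the product.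

Both barriers count from the minimum at the reactant end of the path, at B3LYP-D3(BJ)/def2-SVP in the gas phase, with geometries and harmonic frequencies of that level; in this class one molecule passes through the saddle point. The energy that vibrations keep at absolute zero, the zero-point energy, differs between starting point and saddle point: that difference is added to the electronic barrier. The electronic barrier of this step, 84.8 kcal/mol, becomes 83.3 kcal/mol with zero-point energy: the correction amounts to -1.5 kcal/mol. The class is counted over 58 steps: their median correction is -2.4 kcal/mol, and four in five of them fall between -2.9 kcal/mol and -1.6 kcal/mol; the step told here lies over that range. A margin of 0.8 kcal/mol around the electronic barrier less 2.4 kcal/mol took in at least four in five of these steps: keep it for a further step. Checked on this step itself: 82.4 kcal/mol from the rule, 83.3 kcal/mol from the calculation, a distance of 0.9 kcal/mol, outside the margin.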